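`COC[N:4]=[N+:3]=[N-:9].C[C:5](C)=[CH:2][N+](=O)[O-]>>COC[N:4]1[N:3]=[N:9][C@H:2]([N+](=O)[O-])[C:5]1(C)C`

`C=CC[N:4]=[N+:3]=[N-:9].C[C:5](C)=[CH:2][N+](=O)[O-]>>C=CC[N:4]1[N:3]=[N:9][C@H:2]([N+](=O)[O-])[C:5]1(C)C`

The two reactions shown share their class: either one, taken from left to right as drawn, is a 1,3-dipolar cycloaddition of an azide to an alkene.

Both reactions have the same alkene on the left-hand side, `C[C:5](C)=[CH:2][N+](=O)[O-]`: C5 carries two methyl groups and a double bond to C2, and C2 carries a hydrogen and the nitro group. Beside it stands an azide, a chain of three nitrogens, N4, N3 and N9, with its substituent on N4: `COC[N:4]=[N+:3]=[N-:9]` in the methoxymethyl member and `C=CC[N:4]=[N+:3]=[N-:9]` in the allyl member. The right-hand side of each reaction is a single molecule with a five-membered ring. That ring runs from N4 through N3, N9, C2 and C5 back to N4: `COC[N:4]1[N:3]=[N:9][C@H:2]([N+](=O)[O-])[C:5]1(C)C` in the methoxymethyl member and `C=CC[N:4]1[N:3]=[N:9][C@H:2]([N+](=O)[O-])[C:5]1(C)C` in the allyl member. Two bonds are new on the right-hand side, N4-C5 and N9-C2. C5-C2 drops to a single bond, as does N4-N3. No pair of labelled atoms joined on the left-hand side comes apart. The one group that is changed is the substituent on N4, methoxymethyl in one member and allyl in the other. On both sides it sits directly on N4, an atom whose bonds change: the end of the azide chain on the left-hand side, a ring atom on the right-hand side. The oxygen of the methoxymethyl group stands one carbon away from N4, as does the carbon-carbon double bond of the allyl group.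

The four reaction energies are electronic energies, computed for the gas phase; which member has the lower, that is the more negative, reaction energy is said only for differences above 1.0 kcal/mol; both reaction energies are defined alike: the difference between the separate, relaxed molecules of the two sides, with the left-hand side subtracted; reactants and products keep the structures optimised at B3LYP-D3(BJ)/def2-SVP, at whichever level their energy is computed.

The methoxymethyl member's reaction energy at B3LYP/def2-SVP amounts to -18.4 kcal/mol, the allyl member's to -17.0 kcal/mol; the two differ by 1.4 kcal/mol, with the methoxymethyl member the lower.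

For the reaction energy at B3LYP-D3(BJ)/def2-SVP the calculation returns -28.2 kcal/mol for the methoxymethyl member and -27.2 kcal/mol for the allyl member; the two differ by 1.0 kcal/mol: too close to call.

The difference, the allyl member's reaction energy less the methoxymethyl member's, is itself a reaction energy: that of a formal exchange, the allyl member's reaction run forwards and the methoxymethyl member's run backwards.

Putting B3LYP-D3(BJ)/def2-SVP in place of B3LYP/def2-SVP shifts the methoxymethyl member's reaction energy by -9.8 kcal/mol and the allyl member's by -10.2 kcal/mol; with its sign, the difference is +1.4 kcal/mol before and +1.0 kcal/mol after the change, 0.4 kcal/mol apart.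

From 505 reactions of this class 490 pairs were formed and counted: a pair's difference changes by a median of 0.7 kcal/mol, against 7.2 kcal/mol for a reaction energy alone, both as sizes; in eight pairs out of ten the change is 1.2 kcal/mol or less; 353 pairs can be ranked at B3LYP/def2-SVP, and at B3LYP-D3(BJ)/def2-SVP the ranking is unchanged in 310, reversed in none and lost, as too close, in 43; this pair was itself counted.

If a further pair from the class is to be judged, the difference at B3LYP/def2-SVP serves as the estimate at B3LYP-D3(BJ)/def2-SVP, to within 1.2 kcal/mol eight times out of ten; the ranking is kept in 310 of 353 ranked pairs; one reaction energy alone shifts by 7.2 kcal/mol in the median, at least double the 0.7 kcal/mol of a difference; what is measured is the change of level, not the error of either level.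

The rule, applied to this pair, misses by 0.4 kcal/mol, within the 1.2 kcal/mol allowed; at B3LYP/def2-SVP the lower reaction energy belongs to the methoxymethyl member; at B3LYP-D3(BJ)/def2-SVP the call is too close.

How often such an estimate holds was counted on some computed cases of the class; for further cases it may hold less often.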